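`CC[C:8]#[N+:4][O-:3].C[C:7]#[C:6]Br>>CC[c:8]1[n:4][o:3][c:6](Br)[c:7]1C`

`Clc1cccc([C:8]#[N+:4][O-:3])c1.C[C:7]#[C:6]Br>>C[c:7]1[c:8](-c2cccc(Cl)c2)[n:4][o:3][c:6]1Br`

Read from left to right, both reactions drawn here are of one class: each is a 1,3-dipolar cycloaddition of a nitrile oxide to an alkyne.

Both members use the same alkyne, `C[C:7]#[C:6]Br`: C6 and C7 are joined by a triple bond, C6 carries the bromine and C7 carries a methyl group. Both also use the same working end on the other partner, a carbon C8 triple-bonded to N4, with N4 drawn positive and its oxygen O3 drawn negative. In the ethyl member that partner is `CC[C:8]#[N+:4][O-:3]`, and in the 3-chlorophenyl member it is `[O-:3][N+:4]#[C:8]c1cccc(Cl)c1`. Two new bonds form in each reaction, C8-C7 and O3-C6, and no bond is drawn as breaking. C8-N4 and C7-C6, triple in the starting molecules, are bonds of the new ring in the products. The one thing changed is the group on C8, an atom of a new bond: a two-carbon ethyl chain in the ethyl member, and in the 3-chlorophenyl member a benzene ring tied to C8 through one ring carbon, with chlorine at the meta position of that ring. Each product, `CC[c:8]1[n:4][o:3][c:6](Br)[c:7]1C` for the ethyl member and `C[c:7]1[c:8](-c2cccc(Cl)c2)[n:4][o:3][c:6]1Br` for the 3-chlorophenyl member, is an isoxazole: a five-membered ring of O3, N4, C8, C7 and C6, with the bromine on C6, the methyl group on C7 and the changed group on C8.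

No structure is optimised anew for either level: the geometries are those of B3LYP-D3(BJ)/def2-SVP; the numbers compared are electronic energies in the gas phase; for either member a barrier is the height above the separated molecules; which barrier is the lower is said only for gaps over 1.0 kcal/mol.

At B3LYP/def2-SVP the calculation gives 20.7 kcal/mol for the ethyl member and 21.9 kcal/mol for the 3-chlorophenyl member; the gap is 1.2 kcal/mol, and the lower barrier is the ethyl member's.

At B3LYP-D3(BJ)/def2-SVP, the ethyl member has a barrier of 14.3 kcal/mol and the 3-chlorophenyl member one of 14.4 kcal/mol; with 0.1 kcal/mol between the two, the barriers are too close to call.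

With the change of level the ethyl member's barrier moves by -6.4 kcal/mol and the 3-chlorophenyl member's by -7.5 kcal/mol; with its sign, as the 3-chlorophenyl member's barrier less the ethyl member's, the gap reads +1.2 kcal/mol and then +0.1 kcal/mol: a move of 1.1 kcal/mol.

Across 244 counted pairs of 171 reactions in this class, 6.4 kcal/mol is the median size of a barrier's move and 0.4 kcal/mol that of a gap's; eight of ten gaps move by 1.0 kcal/mol or less; where the gap is called at B3LYP/def2-SVP, in 134 pairs, the order holds at B3LYP-D3(BJ)/def2-SVP in 115, turns in none and is too close to call in 19; this pair is one of those counted.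

Turning to a further pair of the class, the gap at B3LYP-D3(BJ)/def2-SVP is estimated as the gap at B3LYP/def2-SVP, plus or minus 1.0 kcal/mol in eight cases of ten; against a gap's 0.4 kcal/mol, a barrier's own median move is 6.4 kcal/mol: twice as much or more; these numbers leave aside how near either level comes to the truth.

Worked on this pair: a move of 1.1 kcal/mol, beyond the allowance of 1.0 kcal/mol; and the order that is called at B3LYP/def2-SVP cannot be called at B3LYP-D3(BJ)/def2-SVP.

How often such an estimate holds was counted on some computed cases of the class; for further cases it may hold less often.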